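`CC[C@@H:6](C(C)C)[C:4](=O)[N:2]=[N+:7]=[N-:3]`

What happens to the barrier of this rearrangement when the isopropyl group on C6 is swapped for an acetoxymethyl group?

Let's start with what the drawings give us. In `CC[C@H:6]([C:4](=O)[N:2]=[N+:7]=[N-:3])C(C)C` and in `CC[C@H:6](COC(C)=O)[C:4](=O)[N:2]=[N+:7]=[N-:3]`, C4 is a carbonyl carbon bonded to C6 and to N2, and N2, N7 and N3 make up the azide chain. C6 bears an ethyl group and a hydrogen in both. The third group on C6 is what differs: isopropyl in one member, acetoxymethyl in the other. The step is the same in both: C6-N2 forms, C6-C4 breaks, N2-N7 breaks, C4-N2 rises to a double bond and N7-N3 rises to a triple bond, giving an isocyanate and dinitrogen. The varied group sits right on C6, an atom that swaps its bond to C4 for a bond to N2.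

From these structures, the forecaster reasoned that the move of C6 would depend on how well C6 could carry a partial positive charge. It thought an isopropyl group would be a plain alkyl donor that makes C6 more electron rich. The forecaster expected the oxygen of the acetoxymethyl group to withdraw electron density inductively and to leave C6 less able to carry that charge. The forecaster concluded that the isopropyl member would have the lower barrier, and it guessed a figure for the gap between the two.

What follows is electronic energy at ωB97M-V/def2-TZVP on geometries from B3LYP-D3(BJ)/def2-SVP in the gas phase wherever nothing else is named, with each barrier counted from the reactant at its lowest located minimum. The blind forecast that the isopropyl member would have the lower barrier holds: the barrier in electronic energy above the reactant at its lowest located minimum at ωB97M-V/def2-TZVP//B3LYP-D3(BJ)/def2-SVP in the gas phase for the isopropyl member, 25.5 kcal/mol, is lower than that for the acetoxymethyl member, 27.2 kcal/mol. On the size of the gap, the blind forecast of 1.5 kcal/mol for the gap by which the isopropyl member would lie below the other, both barriers taken in electronic energy above the reactant at its lowest located minimum at ωB97M-V/def2-TZVP//B3LYP-D3(BJ)/def2-SVP in the gas phase, came out 0.2 kcal/mol too small, which counts as a hit. Read from one member to the other, the barrier in electronic energy above the reactant at its lowest located minimum at ωB97M-V/def2-TZVP//B3LYP-D3(BJ)/def2-SVP in the gas phase of the acetoxymethyl member lies 1.7 kcal/mol above that of the isopropyl member.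

Now to the transition states themselves. By bond order is meant the Wiberg bond order in the IAO basis, by charge the IAO charge, at B3LYP-D3(BJ)/def2-SVP. The change sits on C6, and the bonds to ask about are C6-N2 and C6-C4, each set beside N2-N7. N2-N7 is further along than C6-N2 at the transition state of the isopropyl member, and at the transition state of the isopropyl member, N2-N7 is further along than C6-C4. Next the other member. At the transition state of the acetoxymethyl member, N2-N7 is further along than C6-N2, and at the transition state of the acetoxymethyl member, C6-C4 is less advanced than N2-N7.

What else can be compared at the saddle point? The two members are about the same in the mean share of their change in bond order that the three forming and breaking bonds have made, the charge on C6, the charge on C4, the charge on N2, the charge on N7 and the synchronicity, all at the transition state. As for its place on the path, the transition state is early in both members.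

Where the step ends is the next question, with dinitrogen gone and the isocyanate standing free. The reaction energy in electronic energy between the separate, relaxed molecules of the two sides at ωB97M-V/def2-TZVP//B3LYP-D3(BJ)/def2-SVP in the gas phase for the isopropyl member, -54.4 kcal/mol, and that for the acetoxymethyl member, -54.2 kcal/mol, are about the same. At the level of the geometries themselves, the barrier in electronic energy above the reactant at its lowest located minimum at B3LYP-D3(BJ)/def2-SVP in the gas phase for the isopropyl member, 33.8 kcal/mol, is lower than that for the acetoxymethyl member, 35.2 kcal/mol.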